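I begin where the forecaster began, with the drawing: `c1c2c(C[N:7](C)C[C@H]2c2ccc(cc2)Cl)sc1[N+](=O)[O-].c1cc(ccc1[CH2:1][Br:4])F>>C[N@@+:7]1([CH2:1]c2ccc(F)cc2)Cc2sc([N+](=O)[O-])cc2[C@H](c2ccc(Cl)cc2)C1.[Br-:4]`. The forecaster reasoned that two neutral partners would end as an ammonium bromide ion pair. The drawing shows an SN2 attack on an alkyl halide by a tertiary amine.

I read the structures before anything else. N7 sits in a six-membered ring and carries a methyl group. That ring is fused to a five-membered sulfur ring bearing a nitro group. C1 is a methylene carbon between Br4 and a fluorinated benzene ring. Two bonds change: N7-C1 forms and C1-Br4 breaks.

Now the forecaster's reasoning, step by step. The forecaster pictured N7 attacking C1 from the side opposite Br4. The forecaster reasoned that only the attraction between the growing charges and the polarizability of the molecule would offset the cost of separating them. The benzylic position should help, because the ring should spread charge at C1. The methyl group and the two ring methylene groups around N7 should add some cost. The forecaster judged that the nitro-bearing ring would weaken the nucleophile slightly. The forecaster expected C1-Br4 to be well stretched and N7-C1 to be fairly advanced at the transition state. The forecaster concluded with one figure for the barrier and one length for each of these two bonds.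

I turn to the calculation. OrbMol v2 (a neural network potential) gave both geometries and energies. The zero is the partners' complex, with gas-phase free energy (298 K and 1 atm, low modes treated after Grimme), where nothing else is named.

How high does the barrier lie? The calculation yields a 30.8 kcal/mol barrier. The blind forecast of 18.0 kcal/mol for the barrier came out 12.8 kcal/mol too low. The barrier belongs to a single starting conformer.

I take C1-Br4 next, the bond that breaks. The reactant has a C1-Br4 distance of 1.96 Å in the path's first minimum. The saddle point has C1-Br4 measuring 2.59 Å at the transition state. The guess of 2.52 Å for C1-Br4 lay 0.07 Å too short.

Next I want bond orders. Bond orders (Wiberg) and charges are from GFN2-xTB. The saddle point carries a bond order of 0.43 for C1-Br4 at the transition state and a bond order of 0.37 for N7-C1.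

One length remains, that of N7-C1, the new bond. The product has N7-C1 at 1.53 Å at the path's product end. The saddle point has N7-C1 of length 1.95 Å in the transition structure. The guess of 2.08 Å for N7-C1 was 0.13 Å too long. The potential aims to copy ωB97M-V with def2-TZVPD.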